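Start from the drawing, `CC(C)/[CH:8]=[S+:7]/[O-:3].C/[CH:6]=[CH:4]\C=O>>CC(C)[C@@H:8]1[S:7][O:3][C@@H:4](C=O)[C@H:6]1C`: in the sulfine, C8 carries an isopropyl group and a hydrogen and is double-bonded to S7. S7 bears the formal plus charge, and O3, bonded to S7, bears the formal minus charge. On the alkene, C4 carries the formyl group and a hydrogen, C6 carries a methyl group and a hydrogen, and the formyl and methyl groups are drawn cis across C6-C4.

As drawn, from left to right, this step is a 1,3-dipolar cycloaddition of a sulfine (a thiocarbonyl oxide) to an alkene. This sulfine has two forms, and this step starts from the one with the larger group on carbon across from the oxygen; its barrier and reaction energy count from that form alone.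

Two bonds form in this step. C8-C6 forms between the sulfine's carbon and the alkene carbon with the methyl group, and O3-C4 forms between the sulfine's oxygen and the alkene carbon with the formyl group. C8-S7 drops to a single bond, and C6-C4 drops to a single bond. At the saddle point the reacting atoms C8, S7, O3, C4 and C6 form a ring of five atoms. That saddle point is exo, with formyl as the reference group, and s-cis. The product is a saturated ring, with S7 and O3 now formally neutral and each of C8, C6 and C4 a stereocentre as drawn.

One level throughout, B3LYP-D3(BJ)/def2-SVP, geometries and harmonic frequencies included; 298.15 K, ideal gases at 1 atm each; in this class two molecules meet at the saddle point; each barrier is taken from the separated molecules. The Gibbs free energy of activation is the electronic barrier plus the changes in zero-point energy and thermal enthalpy, plus the entropy term, which is minus the temperature times the change in entropy. For this step the calculation gives 8.6 kcal/mol in electronic energy and 23.2 kcal/mol in free energy: its correction is +14.6 kcal/mol. Two molecules become one unit at the saddle point, so free motion turns into vibration: the entropy term alone comes to +13.7 kcal/mol. The class is counted over 491 steps: their median correction is +14.9 kcal/mol, and four in five of them fall between +14.0 kcal/mol and +15.8 kcal/mol; the step told here lies inside that range. The rule to carry over: electronic barrier plus 14.9 kcal/mol gives the barrier in free energy, within 0.9 kcal/mol for at least four in five counted steps. On this step the rule predicts 23.5 kcal/mol, the calculation finds 23.2 kcal/mol, 0.3 kcal/mol away, inside the margin. The def2-SVP basis is too small for the bonds of oxidised sulfur. With the geometries unchanged, a better level, ωB97M-V/def2-TZVP, gives this step an electronic barrier of 20.5 kcal/mol.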